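Which bonds have to be made and broken? The labels in `[H]/N=[C:8](/[C:3](O)=[O:6])[C:2](=C)N>>C=[C:2](N)[O:6][C:3](O)=[C:8]=N` name them. The class of this step gathers steps that start from one molecule, drawn from two public data sets and recomputed at one level, in each of which, as here, a carbon-oxygen bond forms, a carbon-carbon bond breaks, a carbon-carbon single bond becomes a double bond and a carbon-oxygen double bond becomes a single bond. Membership goes by the changing bonds and by which of them share an atom, not by what else the molecule bears; the largest member has 10 non-hydrogen atoms.

What is the reactant? It is an open chain with C2, C8 and C3 in a row. C8 is the imino carbon, double-bonded to a nitrogen that carries one hydrogen. C3 is a carboxyl carbon, with a hydroxyl group and a double bond to O6. C2 bears an amino group and a methylene end joined to it by a double bond.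

Which bonds change, and between which atoms? C2-O6 forms and C8-C2 breaks, with C2 exchanging its bond to C8 for a bond to the carboxyl oxygen. C3-O6 drops to a single bond, and C3-C8 rises to a double bond.

What do the reacting atoms form at the saddle point? There, C2, C8, C3 and O6 form a ring of four atoms.

What is new in the product? It is an open chain in which O6 bridges C2 and C3. C8 now bears only two double bonds, one to C3 and one to the nitrogen, and C3 bears that double bond, O6 and its hydroxyl group.

One level throughout, B3LYP-D3(BJ)/def2-SVP, geometries and harmonic frequencies included; 298.15 K, an ideal gas at 1 atm; in this class one molecule passes through the saddle point; each barrier is taken from the minimum at the reactant end of the path. To reach a free energy of activation the electronic barrier is corrected for zero-point energy, for thermal enthalpy and, through minus the temperature times its change, for entropy. This step's barrier is 93.2 kcal/mol in electronic energy and 89.9 kcal/mol in free energy: a correction of -3.3 kcal/mol. Over 244 counted steps of the class: a median correction of -1.8 kcal/mol, -3.2 kcal/mol to -0.4 kcal/mol for four in five; this step's correction lies under that range. For a further step of the class: its electronic barrier less 1.8 kcal/mol, margin 1.4 kcal/mol: enough in at least four of five counted steps. For this step the median correction gives 91.4 kcal/mol, the computed barrier 89.9 kcal/mol: a gap of 1.5 kcal/mol, outside the margin.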